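What becomes of the barrier of this step when its energy is worked out a second way on the same geometries, and what do I allow for on a next step of its kind?

Let us start from the structures. In `CC[c:8]1o[cH:5][cH:1][cH:3]1.N#C[C:6]#[C:4]C#N>>CC[C@:8]12O[C@H:5]([CH:1]=[CH:3]1)[C:4](C#N)=[C:6]2C#N`, an ethyl group sits on C8 and a cyano group sits on each of C4 and C6. The step drawn here, read from left to right, is a Diels-Alder reaction with an alkyne as the dienophile.

The molecule `CC[c:8]1[cH:3][cH:1][cH:5]o1` is a furan, a five-membered ring of one oxygen and four carbons. The oxygen is bonded to C8 and to C5, the two reacting ends of the ring. C8 carries the ethyl group, while C5 carries a hydrogen, as do its neighbour C1 and the neighbour of C8, C3. The ring's two double bonds are C8-C3 and C1-C5, and the single bond C3-C1 joins them.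

The alkyne `N#C[C:6]#[C:4]C#N` is a chain of four carbons with a nitrogen at each end. Its triple bond is C6-C4, and neither C6 nor C4 carries a hydrogen.

Two bonds form in this step: C8-C6 and C5-C4. C8-C3 drops to a single bond, C1-C5 drops to a single bond, and C3-C1 rises to a double bond. The triple bond C6-C4 becomes a double bond. No bond breaks, and C8 and C5 keep their bonds to the oxygen. The reacting atoms form a ring of six atoms at the saddle point.

New in the product is a six-membered carbon ring, spanned by the oxygen as a bridge between C8 and C5, and each of these two carbons now bears four single bonds.

Geometries from B3LYP-D3(BJ)/def2-SVP; on them electronic energies in the gas phase, barriers from the separated molecules. Between M06-2X/def2-TZVP and ωB97M-V/def2-TZVP this step's barrier moves by -1.1 kcal/mol: from 13.4 kcal/mol to 12.3 kcal/mol. The class's own record, 78 steps computed alike: a median move of +0.1 kcal/mol, eight of ten from -0.5 kcal/mol to +0.7 kcal/mol: this step lies under the lower end of that span. The class's median move, +0.1 kcal/mol, is small: what counts on a next step of this class computed alike is the allowance: the barrier at M06-2X/def2-TZVP with the median added came within 0.6 kcal/mol of the barrier at ωB97M-V/def2-TZVP in eight of ten or more of these steps. For this step the sum is 13.5 kcal/mol and the barrier at ωB97M-V/def2-TZVP 12.3 kcal/mol: 1.2 kcal/mol apart, outside the allowance; taken as it is, the barrier at M06-2X/def2-TZVP misses that at ωB97M-V/def2-TZVP by 1.1 kcal/mol; this step is one of the 78 steps counted.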